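Student: Which bonds have to be made, and which have to go, in `CC(=O)[N-:7][N+:6](C)=[CH2:5].CO[CH:1]=[CH2:3]>>CO[C@@H:1]1[N:7](C(C)=O)[N:6](C)[CH2:5][CH2:3]1`?

Tutor: C5-C3 forms and N7-C1 forms, and these are the two new bonds of the product side. As drawn, from left to right, this step is a 1,3-dipolar cycloaddition of an azomethine imine to an alkene. The dipole is a chain of three atoms, C5, N6 and N7. C5 is a methylene end, doubly bonded to N6; N6 carries a methyl group and a formal positive charge; N7 carries an acetyl group and a formal negative charge. The alkene is methyl vinyl ether: C1 carries the methoxy group and one hydrogen, and C3 is a methylene end. Each end of the dipole meets one end of the alkene: the carbon end C5 meets the unsubstituted C3, and the acetyl-bearing N7 meets the methoxy-bearing C1. The product side holds one neutral molecule, a saturated five-membered ring of C1, N7, N6, C5 and C3. Of the drawn double bonds, C5-N6 drops to a single bond and C3-C1 drops to a single bond. The formal charges on N6 and N7 are gone. The drawing fixes the configuration at C1, which bears the methoxy group, one hydrogen, N7 and C3.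

All energies are electronic energies in the gas phase; the geometries come from B3LYP-D3(BJ)/def2-SVP and stay the same at both levels; reaction energies are differences between the separate, relaxed molecules of the two sides. From B3LYP-D3(BJ)/def2-SVP to B3LYP-D3(BJ)/def2-TZVP this step's reaction energy goes from -49.2 kcal/mol to -40.9 kcal/mol; that is a shift of +8.3 kcal/mol. Within the class, over 238 counted steps, the median shift is +8.8 kcal/mol and eight of ten fall between +8.0 kcal/mol and +10.1 kcal/mol; among those counted, this step lies inside that span. For a further step of this class, add 8.8 kcal/mol to the value at B3LYP-D3(BJ)/def2-SVP, and the result estimates that step's reaction energy at B3LYP-D3(BJ)/def2-TZVP, with a margin of 1.3 kcal/mol, that span's farthest reach from its median; it is the shift's spread that the margin measures: how near either level comes to the true value is another matter. Applied to this step, the rule turns -49.2 kcal/mol into -40.4 kcal/mol (plus 8.8 kcal/mol), against -40.9 kcal/mol at B3LYP-D3(BJ)/def2-TZVP; the difference, 0.5 kcal/mol, is inside the margin.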